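One partner, `[CH2:8]=[NH+:4][CH2-:9]`, is a chain of three heavy atoms with nitrogen N4 in the middle, bearing a hydrogen and a positive charge. On one side of N4 stands C8, a methylene carbon joined to it by a double bond; on the other stands C9, a methylene carbon with a negative charge. The other partner, `CCO[C:2](C)=[CH2:5]`, is an alkene with two different ends: C5 is a bare methylene end, and C2 carries a methyl group and an ethoxy group. On the product side stands `CCO[C@:2]1(C)[CH2:9][NH:4][CH2:8][CH2:5]1`, a five-membered ring with nitrogen in it and both the methyl and the ethoxy group on one ring carbon.

As drawn, from left to right, this step is a 1,3-dipolar cycloaddition of an azomethine ylide to an alkene.

Two bonds form. C8-C5 joins the methylene end of the alkene to the doubly bonded carbon next to N4, and C9-C2 joins the negatively charged carbon to the carbon with the methyl and ethoxy groups. C8-N4 drops to a single bond, and C5-C2 drops to a single bond. At the transition state the reacting atoms form a ring of five atoms, and its shape is endo, with the methyl group as the reference group.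

What follows is electronic energy at B3LYP-D3(BJ)/def2-SVP in the gas phase, with each barrier counted from the complex of the two partners, wherever nothing else is named. The bond orders are of Wiberg's kind, in the IAO basis.

Watch the gaps C8-C5 and C9-C2 along the path. The point at 4% of the stretch of the path in which the bonds change has an electronic energy at B3LYP-D3(BJ)/def2-SVP in the gas phase of 5.2 kcal/mol above the complex of the two partners, with 2.85 Å for C8-C5 (bond order 0.06), 2.81 Å for C9-C2 (0.06).

Where does the transition state lie? 40% of the stretch of the path in which the bonds change lies before the transition state. At the transition state the two forming bonds stand, on average, at 29% of their change in bond order; under 40% counts as early and over 60% as late, so it is early; the per cent of the stretch measures something else, the place on the way. The climb to that saddle point comes to a barrier of 10.6 kcal/mol in electronic energy above the complex of the two partners at B3LYP-D3(BJ)/def2-SVP in the gas phase. Beside it stands a barrier of 11.7 kcal/mol in electronic energy above the complex of the two partners at ωB97M-V/def2-TZVP//B3LYP-D3(BJ)/def2-SVP in the gas phase.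

Which of the two new bonds has come further at the saddle point? At the transition state, C8-C5 and C9-C2 are about equally far along.

And over the path, do they change together or one after the other? Along the path C8-C5 and C9-C2 change together. Along the path the bonds change in one stage. In numbers, C8-C5 reaches half of its change at 53% of the stretch of the path in which the bonds change, and C9-C2 reaches half of its change at 54% of that stretch.

Now return to the gaps C8-C5 and C9-C2. The point at 49% of the stretch of the path in which the bonds change has an electronic energy at B3LYP-D3(BJ)/def2-SVP in the gas phase of 9.3 kcal/mol above the complex of the two partners, with 2.32 Å for C8-C5 (bond order 0.43), 2.28 Å for C9-C2 (0.40).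

The path goes on beyond the point at 49% of that stretch: the energy there is still 61.5 kcal/mol above the minimum at the product end of the path. For the step, the calculation gives a reaction energy of -52.2 kcal/mol in electronic energy between the minima at the two ends of the path at B3LYP-D3(BJ)/def2-SVP in the gas phase. B3LYP-D3(BJ)/def2-SVP puts this step's reaction energy too high: on the same geometries ωB97M-V/def2-TZVP gives -61.5 kcal/mol.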